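`C/[CH:3]=[CH:1]/[CH:4]=[CH2:7].C[C:5]#[C:9]C#N>>C[C@@H:3]1[CH:1]=[CH:4][CH2:7][C:5](C)=[C:9]1C#N`

`CS(=O)(=O)/[CH:3]=[CH:1]/[CH:4]=[CH2:7].C[C:5]#[C:9]C#N>>CS(=O)(=O)[C@@H:3]1[CH:1]=[CH:4][CH2:7][C:5](C)=[C:9]1C#N`

The two reactions drawn here belong to one class: read from left to right, each is a Diels-Alder reaction with an alkyne as the dienophile.

The same alkyne enters both reactions: its triple bond C5-C9 carries a methyl group on C5 and a cyano group on C9. The same four-carbon diene chain meets it, with C1-C3 and C7-C4 drawn as double bonds and C4-C1 as the single bond between them; C7 is the methylene end. In the methyl member and the methylsulfonyl member alike, two bonds form: C7-C5 and C3-C9. No bond is drawn as breaking outright. C1-C3 and C7-C4 each drop to a single bond, C4-C1 rises to a double bond, and the triple bond C5-C9 becomes a double bond. The one group that differs stands on C3, an atom that gains a new bond: the methyl member carries a methyl group there, and the methylsulfonyl member carries a methylsulfonyl group joined to C3 through sulfur. Each product is a six-membered ring of C3, C1, C4, C7, C5 and C9, with its double bonds at C4-C1 and C5-C9. In that ring C7 is a methylene carbon, C5 keeps its methyl group, C9 keeps its cyano group, and C3, now a stereocentre, bears the varied group and one hydrogen.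

The barriers are given in electronic energy, in the gas phase; the two barriers have the same kind of zero: the separated molecules; two barriers that lie 1.0 kcal/mol or less apart count as too close to call; no structure is optimised anew for either level: the geometries are those of B3LYP-D3(BJ)/def2-SVP.

At B3LYP/def2-SVP one finds a barrier of 23.8 kcal/mol for the methyl member and of 29.0 kcal/mol for the methylsulfonyl member; between the two lies a gap of 5.2 kcal/mol, the methyl member being the lower.

The methyl member's barrier stands at 14.8 kcal/mol and the methylsulfonyl member's at 19.0 kcal/mol at B3LYP-D3(BJ)/def2-SVP: the two lie 4.2 kcal/mol apart, and the methyl member has the lower barrier.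

The change from B3LYP/def2-SVP to B3LYP-D3(BJ)/def2-SVP moves the methyl member's barrier by -9.0 kcal/mol and the methylsulfonyl member's by -10.0 kcal/mol: the gap (the methylsulfonyl member's barrier less the methyl member's) goes from +5.2 kcal/mol to +4.2 kcal/mol and so moves by 1.0 kcal/mol.

Among 215 counted pairs that 239 reactions of the class form, the sizes of the moves have these medians: 8.9 kcal/mol for a barrier, 0.4 kcal/mol for a gap; for eight of ten gaps the move is 1.2 kcal/mol or less; taken over the 133 pairs whose gap is called at B3LYP/def2-SVP: the same order at B3LYP-D3(BJ)/def2-SVP in 114, the other order in none, too close to call in 19; this pair is one of those counted.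

For a further pair of this class, take the gap at B3LYP/def2-SVP as the estimate of the gap at B3LYP-D3(BJ)/def2-SVP, usually to within 1.2 kcal/mol; a barrier by itself moves by 8.9 kcal/mol in the median, at least twice as far as a gap (0.4 kcal/mol); these numbers are on the change of level alone, not on how true either level is.

For this pair the gap's move is 1.0 kcal/mol: within the 1.2 kcal/mol that covers eight cases of ten; the methyl member has the lower barrier at B3LYP/def2-SVP and at B3LYP-D3(BJ)/def2-SVP alike: the order holds.

How often such an estimate holds was counted on some computed cases of the class; for further cases it may hold less often.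

With the geometries unchanged, a better level, ωB97M-V/def2-TZVP, gives barriers of 22.1 kcal/mol for the methyl member and 27.0 kcal/mol for the methylsulfonyl member.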